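`c1cc(/[CH:7]=[CH:6]\[CH2:3][O:1][C:9]#[N:4])co1>>c1cc([C@@H:7]([N:4]=[C:9]=[O:1])[CH:6]=[CH2:3])co1`

`C1CCC(/[CH:7]=[CH:6]\[CH2:3][O:1][C:9]#[N:4])C1>>C1CCC([C@@H:7]([N:4]=[C:9]=[O:1])[CH:6]=[CH2:3])C1`

Each of the two reactions drawn here, read from left to right, is a [3,3]-sigmatropic rearrangement of an allylic cyanate or thiocyanate to an isocyanate or isothiocyanate.

In both the 3-furyl member and the cyclopentyl member the reactant carries the same chain: the methylene carbon C3 bears the oxygen O1, O1 is bonded to C9, and C9 is triply bonded to the nitrogen N4; C3 is also bonded to C6, which is joined by a double bond to C7. The reacting atoms are O1, C3, C6, C7, N4 and C9, and they form a ring of six atoms at the transition state. In both reactions a new bond N4-C7 forms and O1-C3 breaks. C3-C6 rises to a double bond and C6-C7 drops to a single bond. C9-O1 rises to a double bond, and N4-C9, a triple bond in the reactant, is a double bond in the product. The one group that is changed sits on C7, an atom that gains a bond: the 3-furyl member has there a five-membered ring of four carbons and one oxygen, attached through a ring carbon that is not bonded to the ring oxygen; the cyclopentyl member has a saturated ring of five carbons. Each product has C7 bonded to that group, to a hydrogen, to N4 of the isocyanate group and to C6 of a vinyl group, with C3 as its methylene end.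

The barriers are given at B3LYP-D3(BJ)/def2-SVP, in the gas phase, all of them; both kinds of energy rest on the geometries computed at B3LYP-D3(BJ)/def2-SVP, and the harmonic frequencies are computed there too; the zero of both barriers is the reactant at its lowest located minimum; two barriers that lie 1.0 kcal/mol or less apart count as too close to call; a free energy here means 298.15 K and an ideal gas at 1 atm for every molecule. In electronic energy, the 3-furyl member has a barrier of 15.2 kcal/mol and the cyclopentyl member one of 15.0 kcal/mol; at 0.2 kcal/mol apart the two are too close to call. In free energy the calculation gives 14.0 kcal/mol for the 3-furyl member and 15.3 kcal/mol for the cyclopentyl member: the two lie 1.3 kcal/mol apart, and the 3-furyl member has the lower barrier. From electronic energy to free energy the 3-furyl member's barrier moves by -1.2 kcal/mol and the cyclopentyl member's by +0.3 kcal/mol; taken as the cyclopentyl member's barrier less the 3-furyl member's, the gap is -0.2 kcal/mol in electronic energy and +1.3 kcal/mol in free energy, a move of 1.5 kcal/mol. Among 206 counted pairs that 148 reactions of the class form, a barrier's move has a median size of 0.6 kcal/mol, a gap's move one of 0.4 kcal/mol, and eight of ten gaps move by no more than 1.1 kcal/mol; of the 141 pairs whose gap is called in electronic energy, the order in free energy is the same in 125, the reverse in none and too close to call in 16; this pair is one of those counted. Turning to a further pair of the class, the gap in electronic energy stands for the gap in free energy, give or take 1.1 kcal/mol in eight cases of ten; a barrier by itself moves by 0.6 kcal/mol in the median, more than a gap (0.4 kcal/mol) but less than twice as far; the 1.1 kcal/mol comes from the spread of the gaps' moves and says nothing of the error of the harmonic treatment. This pair's own move of the gap, 1.5 kcal/mol, lies beyond the 1.1 kcal/mol that covers eight cases of ten; and an order that cannot be called in electronic energy is called in free energy: the lower barrier is the 3-furyl member's.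

How often such an estimate holds was counted on some computed cases of the class; for further cases it may hold less often.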